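`O=[N+]([O-])c1ccc(C[C:8]#[CH:1])cc1.Cl[B:9](Cl)[Cl:7]`

To make: C1-B9 and C8-Cl7. To break: B9-Cl7. The reaction as drawn: `O=[N+]([O-])c1ccc(C[C:8]#[CH:1])cc1.Cl[B:9](Cl)[Cl:7]>>O=[N+]([O-])c1ccc(C/[C:8](=[CH:1]/[B:9](Cl)Cl)[Cl:7])cc1`.

As drawn, from left to right, this step is a haloboration of an alkyne, boron and the halogen adding to one side over four centres.

The four centres are C1, C8, B9 and Cl7. Start with the alkyne, `[CH:1]#[C:8]Cc1ccc([N+](=O)[O-])cc1`. It is terminal: C1 carries a hydrogen and is triply bonded to C8, and C8 carries a methylene carbon. That methylene connects the alkyne to a benzene ring, which has a nitro group para to the methylene, with formal plus on nitrogen and formal minus on one oxygen. The ring is two bonds away from C8, and neither reacting carbon is part of it. The other partner, `Cl[B:9](Cl)[Cl:7]`, is a neutral boron, B9, with three chlorines on it and no fourth neighbour. Cl7 is the one of those three that moves to carbon.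

Now the product, `O=[N+]([O-])c1ccc(C/[C:8]([Cl:7])=[CH:1]/[B:9](Cl)Cl)cc1`, a one-to-one adduct of the two partners. C1-C8 is a double bond here, where the alkyne has a triple bond. C1 now bears its hydrogen and B9, and B9 bears two chlorines. C8 now bears Cl7 and the methylene carbon. Across the double bond, B9 and Cl7 are cis, and the methylene carbon is trans to B9. B9 has three bonds on each side of the arrow, with C1 in the place of Cl7.

Gas phase, electronic energies, barriers from the separated molecules; the geometries come from B3LYP-D3(BJ)/def2-SVP.

At B3LYP-D3(BJ)/def2-SVP this step's barrier is 8.6 kcal/mol, at ωB97M-V/def2-TZVP 13.4 kcal/mol: a move by +4.8 kcal/mol.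

The median move among 87 steps of its class computed alike is +4.5 kcal/mol; eight of ten of those steps lie between +3.1 kcal/mol and +5.2 kcal/mol: this step lies inside that span.

The ωB97M-V/def2-TZVP barrier of a next step computed alike is estimated from its B3LYP-D3(BJ)/def2-SVP barrier by adding the class's median, and 1.4 kcal/mol is the allowance: in the class itself that held for eight of ten or more of the steps.

Left as it stands, this step's 8.6 kcal/mol at B3LYP-D3(BJ)/def2-SVP lies 4.8 kcal/mol from its barrier at ωB97M-V/def2-TZVP; the sum with the median, 13.1 kcal/mol, is 0.3 kcal/mol off, within the allowance.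

This step is one of the 87 steps counted.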